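Question: what does "the barrier" mean for the ring-forming addition of `C=C/C=C/C` to `CO/C=C/C#N`, and which values can it take?

Start with the drawn structures. In `C/[CH:4]=[CH:6]/[CH:1]=[CH2:5]` a methyl group sits on C4, while C5 is an unsubstituted methylene end. In `CO/[CH:2]=[CH:7]/C#N` a methoxy group sits on C2 and a cyano group on C7. The product `CO[C@@H:2]1[CH2:5][CH:1]=[CH:6][C@H:4](C)[C@H:7]1C#N` is a six-membered carbocycle. C5-C2 forms and C4-C7 forms. C5-C1, C6-C4 and C2-C7 each drop to a single bond, and C1-C6 rises to a double bond. At the transition state the reacting atoms form a ring of six atoms, and its shape is exo.

The forecaster reasoned that the cyano group pulls electron density out of the alkene, and it reasoned that the methoxy group gives density back. It thought that this partly cancels the activation. The forecaster expected a further cost from the methyl group at the closing bond to the cyano-bearing carbon. For the reaction energy, the forecaster argued that trading two pi bonds for two sigma bonds should release much energy. It expected three adjacent stereocentres to take a small amount of that release away.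

Now an energy is needed, and a convention with it: the level is ωB97M-V/def2-TZVP//B3LYP-D3(BJ)/def2-SVP in the gas phase and the energies are given in electronic energy, unless something else is named; a barrier is counted from the separated molecules. For the saddle point the calculation gives a barrier of 25.1 kcal/mol in electronic energy above the separated molecules at ωB97M-V/def2-TZVP//B3LYP-D3(BJ)/def2-SVP in the gas phase. On this height, the blind forecast of 24.0 kcal/mol for the barrier in electronic energy above the separated molecules at ωB97M-V/def2-TZVP//B3LYP-D3(BJ)/def2-SVP in the gas phase was 1.1 kcal/mol too low, which counts as a hit. The blind forecast of -37.0 kcal/mol for the reaction energy in electronic energy between the separate, relaxed molecules of the two sides at ωB97M-V/def2-TZVP//B3LYP-D3(BJ)/def2-SVP in the gas phase was 2.9 kcal/mol too high.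

The same saddle point carries other values once the kind of energy changes. With the vibrational ground level included, going from electronic energy to electronic energy with zero-point energy at B3LYP-D3(BJ)/def2-SVP in the gas phase raises the barrier, counted from the separated molecules, by 1.5 kcal/mol. As for the enthalpy, going from electronic energy to enthalpy at B3LYP-D3(BJ)/def2-SVP in the gas phase moves the barrier, counted from the separated molecules, by 0.7 kcal/mol, which counts as about the same.

The free energy of activation is the difference in free energy between the transition state and the starting molecules, the quantity that enters the rate constant in transition-state theory.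

For this quantity, going from electronic energy to free energy (harmonic, 1 atm) at B3LYP-D3(BJ)/def2-SVP in the gas phase raises the barrier, counted from the separated molecules, by 14.7 kcal/mol. The computed result is then a barrier of 39.8 kcal/mol in free energy (harmonic, 1 atm) above the separated molecules at ωB97M-V/def2-TZVP//B3LYP-D3(BJ)/def2-SVP in the gas phase. The treatment of the low modes is the next choice, and it yields a barrier of 40.3 kcal/mol in free energy (low modes after Grimme, 1 atm) above the separated molecules at ωB97M-V/def2-TZVP//B3LYP-D3(BJ)/def2-SVP in the gas phase. The standard state remains. With harmonic modes the optimised structures lead to a barrier of 37.9 kcal/mol in free energy (harmonic, 1 M) above the separated molecules at ωB97M-V/def2-TZVP//B3LYP-D3(BJ)/def2-SVP in the gas phase. Both choices combined leave a barrier of 38.4 kcal/mol in free energy (low modes after Grimme, 1 M) above the separated molecules at ωB97M-V/def2-TZVP//B3LYP-D3(BJ)/def2-SVP in the gas phase.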